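The path starts at its reactant end, where every bond is still as drawn on the left of the reaction `C[C@@:3]1(C(F)(F)C(F)(F)F)[CH:7]=[CH:4][CH2:2]1>>C/[C:3](C(F)(F)C(F)(F)F)=[CH:7]\[CH:4]=[CH2:2]`. The step drawn here, read from left to right, is an electrocyclic ring opening of a cyclobutene.

The reactant is a ring of four carbon atoms with one double bond in it. Going round the ring, C3 is joined to C7, C7 is joined to C4 by the double bond, C4 is joined to C2, and C2 is joined back to C3. C3 carries no hydrogen: its four bonds go to C7, C2, a methyl group and a pentafluoroethyl group. It is a stereocentre, drawn with one defined configuration. In the pentafluoroethyl group, the carbon attached to C3 bears two fluorine atoms and the terminal carbon bears three. C7 and C4 each bear one hydrogen, and C2 is a methylene carbon with two. Both substituents therefore sit on one ring atom, C3, which is bonded directly to both C7 and C2, the two atoms next to it in the ring. C7, C4 and C2 bear hydrogen alone.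

One bond breaks in this step: C3-C2, the single bond between the substituted ring carbon and the methylene carbon. With that bond gone, the ring is open and the four carbons form a chain running C3, C7, C4, C2. Three further bonds change along that chain. C3-C7 rises to a double bond. C4-C2 rises to a double bond. C7-C4 drops to a single bond. No new bond appears between atoms that were apart in the reactant, and no hydrogen or fluorine moves, so reactant and product are isomers.

The product is a conjugated diene. C2 is now its terminal methylene carbon, and C3 is now a doubly bonded carbon at the other end of the chain, so it is no longer a stereocentre. As drawn, the methyl group and C4 stand on the same side of the C3-C7 double bond. C3 keeps its methyl and pentafluoroethyl groups from one end of the step to the other.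

How far a bond has come means the share that it has made of its change in Wiberg bond order between the path's two ends; energies are electronic, at B3LYP-D3(BJ)/def2-SVP, in the gas phase, counted from the minimum at the reactant end of the path. The step has a barrier of 38.5 kcal/mol and a reaction energy of -8.7 kcal/mol. The saddle point in numbers: C3-C2 2.19 Å (bond order 0.58). At the saddle point the breaking bond has come 44% of its way; its class, 210 steps computed alike, has a median of 45%, with eight of ten from 41% to 49%: this step lies inside that span. Halved at the median of their reaction energies, -9.5 kcal/mol, these steps show a median of 46% at the saddle points of the more downhill half and of 43% in the other half: 3 points apart, the more downhill half the further along, but step by step no tie bears it out (a correlation of +0.08 between reaction energy and progress): in this class the two halves do not part clearly; this step is of the less downhill half. Its class beside two others computed alike, in the order of their median reaction energies; each gives that median and the median of how far the bonds have come at the saddle points: 205 steps of the kind a 1,3-dipolar cycloaddition of a nitrile sulfide to an alkyne: -75.4 kcal/mol, 18%; 120 steps of the kind a propargyl Claisen-type [3,3]-sigmatropic rearrangement to an allene: -24.9 kcal/mol, 38%; this step's own class, 210 steps: -9.5 kcal/mol, 45%. A next step of this step's class has 4 points to allow for around the class's median: eight of ten or more of its steps keep within that.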